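Which bonds change in the step `COC(=O)c1ccc([C@@H:3]2[CH:6]=[CH:5][S:8]2)cc1>>COC(=O)c1ccc(/[CH:3]=[CH:6]/[CH:5]=[S:8])cc1`, and what margin does its barrier call for on a further step of its class?

C3, the one saturated carbon of the reactant's ring, carries a hydrogen and a benzene ring whose para position holds a methyl ester group, and it is a stereocentre as drawn. Its neighbours in the four-membered ring are S8 and C6. C6 and C5 each bear one hydrogen and are joined by the ring's double bond, and S8 bears no substituent, being bonded to C3 and C5 alone. As drawn, from left to right, this step is a four-electron ring opening of a 2H-thiete.

S8-C3 is the one bond drawn to break, and the four-membered ring opens there to an open chain. C6-C3 rises to a double bond, drawn trans, and C3 now bears the benzene ring and one hydrogen and is no stereocentre. S8-C5 rises to a double bond, which leaves S8 at the end of the chain, bonded to C5 alone. C5-C6 drops to a single bond, and it links the two new double bonds in the product `COC(=O)c1ccc(/C=C/C=S)cc1`.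

In this class one molecule passes through the saddle point; level, geometries and harmonic frequencies: B3LYP-D3(BJ)/def2-SVP; an ideal gas, 298.15 K, 1 atm; barriers count from the reactant at its lowest located minimum. A Gibbs free energy of activation adds to the electronic barrier the changes in zero-point energy, thermal enthalpy and, times minus the temperature, entropy. -0.6 kcal/mol: that is the correction of this step, whose barrier is 15.2 kcal/mol in electronic energy and 14.6 kcal/mol in free energy. 106 steps counted for the class: a median correction of -1.2 kcal/mol, four in five between -1.9 kcal/mol and -0.5 kcal/mol; this step's correction lies inside that range. For a further step of the class: its electronic barrier less 1.2 kcal/mol, margin 0.7 kcal/mol: enough in at least four of five counted steps. The rule's answer for this step is 14.0 kcal/mol, the calculated barrier 14.6 kcal/mol; they part by 0.6 kcal/mol: inside the margin. On the same geometries the more reliable ωB97M-V/def2-TZVP gives this step an electronic barrier of 22.9 kcal/mol.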